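Which bonds have to be made and broken can be read from the labelled atoms of this step: `C[C:7]#[N+:4][CH-:1]/[C:9](C)=[N:6]/C1CCCC1>>C[c:7]1[n:4][cH:1][c:9](C)[n:6]1C1CCCC1`. As drawn, from left to right, this step is a ring closure of a C-imidoyl nitrile ylide to an imidazole.

One bond has to be made, C7-N6, and none has to be broken outright; the other changes are changes of bond order between atoms that stay joined. C7-N4 is a triple bond in the reactant and drops to a double bond. C9-N6 is a double bond in the reactant and drops to a single bond. C1-C9 is a single bond in the reactant and rises to a double bond. The link between N4 and C1 is single on both sides of the arrow.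

The reactant `C[C:7]#[N+:4][CH-:1]/[C:9](C)=[N:6]/C1CCCC1` is an open chain whose backbone runs C7, N4, C1, C9, N6. C7 carries a methyl group beside its triple bond to N4. N4 carries the formal positive charge and has two neighbours, C7 and C1. C1 carries the formal negative charge and one hydrogen. C9 carries the second methyl group. N6 carries the cyclopentyl group. The two formal charges stand on neighbouring atoms, and the molecule is neutral overall. C7 and N6 are the two ends of the backbone, and they are the atoms that meet.

The product `C[c:9]1[cH:1][n:4][c:7](C)[n:6]1C1CCCC1` has a new five-membered ring of three carbons and two nitrogens and carries no formal charge. C7 now bears both nitrogens and its methyl group, and N6 bears C7, C9 and the cyclopentyl group.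

Geometries from B3LYP-D3(BJ)/def2-SVP; on them electronic energies in the gas phase, barriers from the reactant at its lowest located minimum. This step's barrier is 2.7 kcal/mol at M06-2X/def2-TZVP and 0.7 kcal/mol at ωB97M-V/def2-TZVP: it moves by -2.0 kcal/mol. The 40 steps of its class computed alike show -1.4 kcal/mol in the median for that change, eight of ten between -1.9 kcal/mol and +1.0 kcal/mol: this step lies under the lower end of that span. The barrier at M06-2X/def2-TZVP with the class's median added came within 2.4 kcal/mol of the barrier at ωB97M-V/def2-TZVP in eight of ten or more of these steps: allow for as much on a next step of the class. On this step itself 2.7 kcal/mol with the median added gives 1.3 kcal/mol, 0.6 kcal/mol from the 0.7 kcal/mol at ωB97M-V/def2-TZVP: within that allowance; the allowance is the longer of the span's two sides, so a step beyond the span's nearer end can still lie within the allowance; taken as it is, the barrier at M06-2X/def2-TZVP misses that at ωB97M-V/def2-TZVP by 2.0 kcal/mol; this step is one of the 40 steps counted.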